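Five atoms form the ring in which the bonds change, and a sceptic wants them on the page prior to any claim about them. In the 2-chlorophenyl member the reaction is drawn as `[CH2:6]=[N+:4]=[N-:1].Clc1ccccc1C[C:3]#[CH:5]>>Clc1ccccc1C[C:3]1=[CH:5][CH2:6][N:4]=[N:1]1`. Three of the five, the methylene carbon C6, the central nitrogen N4 and the terminal nitrogen N1, belong to `[CH2:6]=[N+:4]=[N-:1]`, where N4 bears a formal positive charge and N1 a formal negative one. The other two, C3 and C5, are the carbons of the triple bond in `Clc1ccccc1C[C:3]#[CH:5]`. C5 bears a hydrogen, and C3 bears the side chain. The product is drawn as `Clc1ccccc1CC1=CCN=N1`.

Set the two sides against each other and the changes can be named. Two bonds form, C6-C5 and N1-C3, and they close the ring. C6-N4 drops to a single bond. C5-C3, drawn triple in the alkyne, stands as a double bond in the product. All four members share these labels, and in each of them the reacting atoms form a ring of five atoms at the transition state.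

What, then, differs? One group, and the drawings place it exactly. C3 carries a methylene carbon and that carbon carries the varied group, so the variation lies outside the ring, one carbon removed from C3. In the 2-chlorophenyl member the group is a benzene ring with chlorine on the carbon next to the point of attachment. The oxazol-2-yl member, `C#CCc1ncco1`, has a five-membered ring holding oxygen and nitrogen, joined through the carbon that stands between them. The ethoxycarbonyl member, `C#CCC(=O)OCC`, has no ring in the group at all: a carbonyl carbon sits on the methylene carbon and bears an ethoxy oxygen. The 3-pyridyl member, `C#CCc1cccnc1`, has a six-membered ring with one nitrogen, and one ring carbon separates that nitrogen from the point of attachment.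

Two groupings can be read off these drawings. Three groups are rings joined through a ring carbon, and the ethoxycarbonyl group is an open chain. Among the rings, the oxazol-2-yl and 3-pyridyl groups hold nitrogen, and the 2-chlorophenyl group holds chlorine.

A drawing says where a group sits. What has to be known beyond that? How high is each barrier, which other quantity moves from member to member along with it, and how far have the bonds come at the transition state?

One convention has to be fixed prior to any number: energies are given in electronic energy at ωB97M-V/def2-TZVP//B3LYP-D3(BJ)/def2-SVP in the gas phase and a barrier is counted from the separated molecules, unless something else is named. Take the two members that carry rings with different atoms, the oxazol-2-yl and the 2-chlorophenyl: the barrier in electronic energy above the separated molecules at ωB97M-V/def2-TZVP//B3LYP-D3(BJ)/def2-SVP in the gas phase for the oxazol-2-yl member, 15.8 kcal/mol, is lower than that for the 2-chlorophenyl member, 17.2 kcal/mol. Then come the open chain and the remaining ring: the barrier in electronic energy above the separated molecules at ωB97M-V/def2-TZVP//B3LYP-D3(BJ)/def2-SVP in the gas phase for the ethoxycarbonyl member, 16.0 kcal/mol, and that for the 3-pyridyl member, 16.5 kcal/mol, are about the same. How wide is the whole spread? The series spans a range of 1.4 kcal/mol between the lowest and the highest value of the barrier in electronic energy above the separated molecules at ωB97M-V/def2-TZVP//B3LYP-D3(BJ)/def2-SVP in the gas phase in the series. Does a second method give another spread? Here the series shows a range of 1.4 kcal/mol between the lowest and the highest value of the barrier in electronic energy above the separated molecules at B3LYP-D3(BJ)/def2-SVP in the gas phase in the series.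

Now one other quantity at a time, beginning with the balance between the separated partners and the product. In rising order of the reaction energy in electronic energy between the separate, relaxed molecules of the two sides at ωB97M-V/def2-TZVP//B3LYP-D3(BJ)/def2-SVP in the gas phase: the ethoxycarbonyl member, -59.7 kcal/mol, and the oxazol-2-yl member, -59.6 kcal/mol, about the same; the 3-pyridyl member, -58.2 kcal/mol, and the 2-chlorophenyl member, -58.0 kcal/mol, about the same.

A reaction energy speaks of the two ends of the path. What of the point between them? A definition is needed prior to any answer: by bond order is meant the Wiberg bond order in the IAO basis, at B3LYP-D3(BJ)/def2-SVP. The transition state is early in all four members. How far have the bonds come at that point? On average the two forming bonds stand at 25% of their change in bond order at the transition state of the 2-chlorophenyl member, and on average the two forming bonds stand at 25% of their change in bond order at the transition state of the oxazol-2-yl member. Beside these stand the remaining two: on average the two forming bonds stand at 26% of their change in bond order at the transition state of the ethoxycarbonyl member, and on average the two forming bonds stand at 26% of their change in bond order at the transition state of the 3-pyridyl member.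

An average can hide what each bond does, and so each one has to be asked about separately. C6-C5 stands at 30% of its change in bond order at the transition state of the 2-chlorophenyl member, and N1-C3 stands at 21% of its change in bond order. For the other member of the first comparison, C6-C5 stands at 30% of its change in bond order at the transition state of the oxazol-2-yl member, and N1-C3 stands at 21% of its change in bond order.

How evenly do the two new bonds change? The calculation finds a synchronicity of 0.82 at the transition state of the 2-chlorophenyl member and a synchronicity of 0.82 at the transition state of the oxazol-2-yl member. The other pair has a synchronicity of 0.81 at the transition state of the ethoxycarbonyl member and a synchronicity of 0.82 at the transition state of the 3-pyridyl member.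

One plain geometric question remains: how far apart are C6 and C5 at the saddle point? The optimised structures have a C6-C5 distance of 2.24 Å at the transition state of the 2-chlorophenyl member and a C6-C5 distance of 2.24 Å at the transition state of the oxazol-2-yl member. The other pair has a C6-C5 distance of 2.24 Å at the transition state of the ethoxycarbonyl member and a C6-C5 distance of 2.23 Å at the transition state of the 3-pyridyl member.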